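Which atoms carry the bond changes in this step, and what barrier belongs to it?

The ring of atoms in which the bonds change comes out of this reaction: `[CH:5]#[N+:1][NH-:2].C[C:3](c1ccoc1)=[O:8]>>C[C@:3]1(c2ccoc2)[NH:2][N:1]=[CH:5][O:8]1`. The step drawn here, read from left to right, is a 1,3-dipolar cycloaddition of a nitrile imine to a carbonyl group. At the saddle point the reacting atoms C5, N1, N2, C3 and O8 form a ring of five atoms.

Take the two molecules in turn. The nitrile imine `[CH:5]#[N+:1][NH-:2]` is a chain of three heavy atoms. C5 carries one hydrogen and is joined by a triple bond to N1, which bears a formal positive charge. N2 is joined to N1 by a single bond and carries one hydrogen and a formal negative charge. The other molecule, `C[C:3](=[O:8])c1ccoc1`, is a ketone. Its carbonyl carbon C3 carries a methyl group and a furan ring, attached through a ring carbon that is not bonded to the ring oxygen. O8 is joined to C3 by a double bond.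

Two bonds form, each joining an end of the chain to an end of the carbonyl group. N2-C3 is a new bond between the negatively charged nitrogen and the carbonyl carbon. C5-O8 is the other new bond, between the terminal carbon and the carbonyl oxygen. In the same step C5-N1 drops to a double bond and O8-C3 drops to a single bond.

The product `C[C@:3]1(c2ccoc2)[NH:2][N:1]=[CH:5][O:8]1` has a new five-membered ring and carries neither formal charge. N2 now bears its hydrogen and C3, C5 bears its hydrogen and O8, and C3 bears four different groups, drawn as one mirror form.

In this class two molecules meet at the saddle point; level, geometries and harmonic frequencies: B3LYP-D3(BJ)/def2-SVP, gas phase; both barriers count from the separated molecules. Zero-point energy is what a molecule's vibrations keep at absolute zero; a barrier takes in its change from starting point to saddle point. 7.5 kcal/mol in electronic energy, 8.8 kcal/mol with zero-point energy: a correction of +1.3 kcal/mol. 39 reactions counted for the class: a median correction of +1.4 kcal/mol, four in five between +0.8 kcal/mol and +1.9 kcal/mol. Among these reactions a correction of +1.4 kcal/mol brought the electronic barrier to the one with zero-point energy, within a margin of 0.6 kcal/mol, in at least four cases in five. For this reaction the sum is 8.9 kcal/mol, the computed barrier 8.8 kcal/mol: a gap of 0.1 kcal/mol, inside the margin.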